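The question: which bonds change in the step `CS[CH:1]=[C:7]=O.C[C:4]1=[CH:8]C1>>CS[C@@H:1]1[C:7](=O)[C@H:8]2C[C@@:4]12C`, and how high is its barrier?

C1-C4 forms and C7-C8 forms; these are the two bonds to be made. Nothing breaks outright: C1-C7 drops to a single bond and C8-C4 drops to a single bond, so each of the two double bonds gives up one bond to a new neighbour.

One partner is a ketene. C1 carries a hydrogen and the methylthio group and is double-bonded to C7, and C7 is double-bonded in turn to oxygen. The other partner is a cyclopropene. C4 carries the methyl group, C8 carries a hydrogen, and a methylene carbon completes the three-membered ring with them. Reading the labels across, the sulfur-bearing carbon C1 bonds to the methyl-bearing ring carbon C4, and the ketene's central carbon C7 bonds to the hydrogen-bearing ring carbon C8.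

Counting neighbours gives the product atom by atom. C1 starts with the sulfur, its hydrogen and C7, and ends with those three plus C4. C7 starts with C1 and the oxygen, and ends with those two plus C8, and its carbon-oxygen double bond stays as a ketone. C4 keeps the methyl group, the methylene carbon and C8, and takes on C1. C8 keeps its hydrogen, the methylene carbon and C4, and takes on C7.

C1, C7, C8 and C4 thus make a four-membered ring in the product, with the ketone at C7. The three-membered ring stays, and C8-C4 is now the edge it shares with the four-membered ring. Every atom of both partners stands in the one product, which as drawn has stereocentres at C1, C4 and C8.

How high, then, is the barrier to this ring closure?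

Energies are electronic, at B3LYP-D3(BJ)/def2-SVP; the barrier is counted from the complex of the two partners; each number in a solvent rests on single points at the gas-phase geometries and is set against the gas phase; 0.5 kcal/mol or less counts as about the same. The calculation gives the step a barrier of 14.1 kcal/mol in the gas phase. For acetonitrile, the conductor-like model lowers the barrier by 2.7 kcal/mol; SMD lowers it by 2.6 kcal/mol. For toluene, the conductor-like model lowers the barrier by 1.4 kcal/mol; SMD lowers it by 1.1 kcal/mol. In the conductor-like model the barrier comes out 1.3 kcal/mol lower in acetonitrile than in toluene. The charges are IAO charges. The labelled atoms are C1, C7, C8 and C4 as drawn, and at them C1-C4 forms, C7-C8 forms, C1-C7 drops to a single bond and C8-C4 drops to a single bond. Signs aside, the labelled atoms bear 0.14 e less charge at the transition state than at the reactant end of the path. Take 100 steps computed alike whose labelled atoms bear over 0.10 e less charge, signs aside, at the transition state: acetonitrile in the conductor-like model lowers the barrier in 31 of them, leaves it about the same in 36 and raises it in 33; this step is among the 31 with the lower barrier; in SMD acetonitrile lowers this step's barrier.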